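`[H]/N=[C:5](\[C:8](N)=[CH:9]/N)[NH:7]N`

A: How far does the barrier of this step depend on the kind of calculation, and what should I allow for on a next step of the same sort?

B: Start with the groups as drawn: C9 bears one hydrogen and an amino group, its neighbour C8 bears a second amino group, and N7 bears one hydrogen and a third amino group in the reaction `[H]/N=[C:5](\[C:8](N)=[CH:9]/N)[NH:7]N>>[H]/N=[C:5]1\[C-:8](N)[C@H:9](N)[N@@H+:7]1N`. This step is classed by the bonds that change in it: a carbon-nitrogen bond forms and a carbon-carbon double bond becomes a single bond; the other members are steps that start from one molecule, taken from a public data set and computed anew, that share this pattern. The sorting looks at the changing bonds and at which of them share an atom, at nothing beyond in the molecule; the members hold up to 10 non-hydrogen atoms. The reactant is an open chain with no ring in it. C5 stands at its centre, joined by single bonds to N7 and C8 and by a double bond to an imino group carrying one hydrogen. C8 and C9 share a double bond, and C9 is the terminal carbon of the chain on that side. The step joins N7 to that terminal carbon: the N7-C9 bond forms, and C8-C9 drops to a single bond. The product is a four-membered ring. It runs through N7, C5, C8 and C9. N7 now bears four substituents and a positive formal charge, C9 has four single bonds, and C8 carries a negative formal charge beside its amino group. Counted from the minimum at the reactant end of the path: electronic energies, gas phase, geometries from B3LYP-D3(BJ)/def2-SVP throughout. This step's barrier is 56.1 kcal/mol at M06-2X/def2-TZVP and 54.3 kcal/mol at ωB97M-V/def2-TZVP: it moves by -1.8 kcal/mol. Eight of ten of the 96 steps of its class computed alike show a move between -2.0 kcal/mol and 0.0 kcal/mol, with a median of -1.2 kcal/mol: this step lies inside that span. For a next step computed alike expect the barrier at ωB97M-V/def2-TZVP within 1.2 kcal/mol of its barrier at M06-2X/def2-TZVP plus the class's median: the sum lay that near in eight of ten or more of the steps counted. Left as it stands, this step's 56.1 kcal/mol at M06-2X/def2-TZVP lies 1.8 kcal/mol from its barrier at ωB97M-V/def2-TZVP; adding the median gives 54.9 kcal/mol and leaves 0.6 kcal/mol: within the allowance. This step is one of the 96 steps counted.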